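How high is the barrier in the step drawn here?

`[Pd:3]([Br:5])(<-[P:4](C(C)(C)C)(C)C(C)(C)C)[CH2:2][CH2:1]c1c(c(-n2c(cc(c2C)C(=O)O)C)ccc1)OC>>[PdH:3]<-1(<-[P:4](C(C)(C)C)(C)C(C)(C)C)([Br:5])<-[CH:1](c2cccc(c2OC)-n2c(cc(C(=O)O)c2C)C)=[CH2:2]1`

The step is the loss of a beta hydrogen from a palladium alkyl to the metal. Arrows in the drawing mark ligand atoms that lend electrons to the metal, and arrows from neighbouring carbons stand for one side-on hold. The source of both geometries and energies is a neural network potential, OrbMol v2. The exam answer begins with what sits on the metal. Pd3 carries C2 of an alkyl chain, and C2 is bonded to C1, which bears H1 and an aryl ring. That ring has a methoxy group on the carbon beside the point of attachment, and the carbon after that holds a pyrrole joined through its nitrogen. The pyrrole has methyl groups on both carbons beside the nitrogen, and a carboxylic acid sits at a further ring carbon. All of this substitution rides along from start to end, and the change is confined to Pd3, C1, C2 and H1. In the starting complex Pd3 bears di-tert-butylmethylphosphine and bromide. The drawing omits it, but at the start H1 and C1 are already held by Pd3, an agostic contact. As drawn, Pd3-H1 forms, and C1-H1 breaks; C1 joins Pd3 as part of the bound alkene. At the start C2 stands across Pd3 from P4, at the end the former H1 from Br5; rearranged forms were left out.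

A forecaster was given the drawing, the type of step and a note on the start, and no number. It reasoned that the C1-H1 bond already leaned into the open site opposite bromide, leaving little reorganisation beyond the slide of the hydrogen onto Pd3 while C1 and C2 flattened toward a side-on alkene, and it therefore looked for a small barrier. It judged that the benzylic position weakened the C1-H1 bond and that the new double bond could share electrons with the aryl ring, both of which would help the step. It added that the methoxy group, a mild donor, and the twisted pyrrole beyond it might keep the ring from lying fully flat and give back part of that help. It saw the bulky phosphine pressing the metal into a compact, crowded shape, and it took bromide as a good partner opposite the incoming hydride. Yet it held the alkene opposite the phosphine to be weakly attached, and it saw a strong agostic contact traded for a hydride and a modest alkene hold, which pointed to a mildly uphill step ending just below the saddle point. An uphill step suggested a late saddle point, with Pd3-H1 almost a full bond and C1-H1 well stretched.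

OrbMol v2 was fitted to ωB97M-V/def2-TZVPD, and a small network trained at that level on similar steps corrected its electronic energies. Zero-point energy is not part of the electronic energies, while a hydrogen moves in this step. Values are gas-phase electronic energy, measured from the starting minimum. The answer to the opening question is that the step takes a climb of 2.3 kcal/mol to the saddle point. The barrier is that of a single initial conformer. The guess for the barrier, 6.0 kcal/mol, lay 3.7 kcal/mol too high. The second minimum sits 3.0 kcal/mol below the first. On end minus start the forecaster offered 3.5 kcal/mol, which is 6.5 kcal/mol too high.

The geometry comes next, beginning with the bond that breaks. C1-H1 goes from 1.20 Å at the outset to 1.62 Å at the top. The guess of 1.52 Å for C1-H1 in the transition structure was 0.10 Å too short. The bond that forms follows. Pd3-H1 goes from 1.57 Å at the top to 1.53 Å at the finish. The guess for Pd3-H1 at the saddle point, 1.58 Å, ended up 0.01 Å too long. The carbon framework on the metal then takes its new form. Pd3-C1 is 2.32 Å at the outset and 2.26 Å at the top. Pd3-C2 moves from 2.01 Å at the outset to 2.12 Å at the top and to 2.30 Å at the finish. At the outset C2-C1 is 1.49 Å, at the top 1.41 Å, at the finish 1.36 Å. The remaining ligands complete the account. Pd3-P4 goes from 2.38 Å through 2.32 Å at the top to 2.26 Å. At the outset Pd3-Br5 is 2.45 Å, at the top 2.51 Å, at the finish 2.55 Å. The last remark returns to the energies: in one direction, forward or back, the barrier is near the error of the method.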